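The forecaster could see the drawn structures, the bonds that change, the level and the medium, and it could see no number from the calculation. The reaction as drawn is `Fc1cccc([N:1]=[N+:3]=[N-:6])c1.FC(F)(F)OC[C:5]#[CH:9]>>Fc1cccc(-[n:1]2[n:3][n:6][c:5](COC(F)(F)F)[cH:9]2)c1`. The step drawn here, read from left to right, is a 1,3-dipolar cycloaddition of an azide to an alkyne. Partner A is `[N-:6]=[N+:3]=[N:1]c1cccc(F)c1`, which bears N1, N3 and N6, and partner B is `[CH:9]#[C:5]COC(F)(F)F`, which bears C5 and C9.

Reading the drawing, N1 is the azide nitrogen joined to the aryl ring, and that ring carries a fluorine meta to it. N3 is the middle nitrogen and N6 the terminal one. In partner B, C9 is the terminal alkyne carbon with its hydrogen, and C5 is the alkyne carbon joined to the methylene group of the side chain. N1-C9 forms and N6-C5 forms, so the two ends of the azide close onto the two ends of the triple bond. The product holds a five-membered ring of three nitrogens in a row and two carbons. What the drawing leaves open is how much energy the step takes, how long the two new bonds are at the saddle point, and how far along the path that point stands.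

The forecaster reasoned that the barrier should be the price of bending the azide and the alkyne toward the ring. It expected the growing overlap of the two pi systems to pay part of that price. The forecaster judged that the substituents should matter only a little. The fluorine should pull slightly on the azide orbitals. The side chain should make the alkyne a little more electron-poor and a little more reactive. It would still fall short of the push a conjugated carbonyl would give. The forecaster concluded that the barrier should lie close to that of a plain aryl azide with a simple terminal alkyne, and that it should be slightly under that value.

The forecaster expected some imbalance between the two new bonds. It reasoned that N1-C9 should be the more advanced bond at the open terminal carbon. N6-C5 was thought to trail at the carbon with the side chain. Both bonds should still be long beside the final ones. The forecaster pictured a central transition state roughly midway along the path. The ring should be only partly closed and the azide partly bent.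

Now to the calculation, and first to energy. Unless something else is named, an energy here is an enthalpy at ωB97M-V/def2-TZVP on geometries from B3LYP-D3(BJ)/def2-SVP in the gas phase and a barrier is counted from the separated molecules. The path runs in one stage. The ring closure comes with a -70.6 kcal/mol reaction energy at ωB97M-V/def2-TZVP//B3LYP-D3(BJ)/def2-SVP in the gas phase, in enthalpy, between the separate, relaxed molecules of the two sides. How high is the climb? Level after level on the same structures (the saddle point and the minima on both sides, from B3LYP-D3(BJ)/def2-SVP), the barrier in enthalpy above the separated molecules in the gas phase reads 12.6 kcal/mol at B3LYP-D3(BJ)/def2-SVP, 17.0 kcal/mol at M06-2X/6-31G(d), 21.2 kcal/mol at M06-2X/def2-TZVP, 20.4 kcal/mol at ωB97X-D/def2-TZVP and 18.5 kcal/mol at ωB97M-V/def2-TZVP. The blind forecast of 25.0 kcal/mol for the barrier in enthalpy above the separated molecules at ωB97M-V/def2-TZVP//B3LYP-D3(BJ)/def2-SVP in the gas phase lies 6.5 kcal/mol over the calculated value.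

Taking the saddle point apart into its two partners gives one more view of the climb. The electronic distortion energy of partner B at B3LYP-D3(BJ)/def2-SVP in the gas phase, 7.0 kcal/mol, is smaller than that of partner A, 18.1 kcal/mol. Set beside these is an electronic interaction energy of -12.9 kcal/mol between the two distorted partners at the transition state at B3LYP-D3(BJ)/def2-SVP in the gas phase. The frontier orbitals of the separate molecules come next. Partner A has the HOMO of partner A at -6.6 eV at B3LYP-D3(BJ)/def2-SVP and the LUMO of partner A at -1.3 eV at B3LYP-D3(BJ)/def2-SVP. Partner B has the HOMO of partner B at -8.0 eV at B3LYP-D3(BJ)/def2-SVP and the LUMO of partner B at 0.0 eV at B3LYP-D3(BJ)/def2-SVP. Crossing between the partners, the gap from the HOMO of partner A to the LUMO of partner B at B3LYP-D3(BJ)/def2-SVP, 6.6 eV, and the gap from the HOMO of partner B to the LUMO of partner A at B3LYP-D3(BJ)/def2-SVP, 6.6 eV, are about the same.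

Now the geometry of the saddle point, one new bond at a time. The optimised structure has N1-C9 measuring 2.19 Å at the transition state. The forecast of 2.17 Å for N1-C9 is 0.02 Å shorter than the calculated value and counts as a hit. The structure also shows N6-C5 measuring 2.17 Å. The forecast of 2.30 Å for N6-C5 is 0.13 Å longer than the calculated value and counts as a hit. In the finished ring the two bonds appear with N1-C9 measuring 1.36 Å at the product end of the path and N6-C5 measuring 1.37 Å.

To follow how far the bonds have come, by bond order is meant the Wiberg bond order in the IAO basis, by charge the IAO charge, at B3LYP-D3(BJ)/def2-SVP. The azide nitrogen on the aryl ring has a charge of -0.24 e on N1 at the reactant end of the path and a charge of -0.16 e on N1 at the transition state. The terminal nitrogen has a charge of -0.17 e on N6 at the reactant end of the path and a charge of -0.15 e on N6 at the transition state. On the alkyne, the terminal carbon has a charge of -0.20 e on C9 at the reactant end of the path and a charge of -0.16 e on C9 at the transition state. The carbon with the side chain has a charge of -0.05 e on C5 at the reactant end of the path and a charge of -0.06 e on C5 at the transition state. For the new bonds the saddle point has an N1-C9 bond order of 0.27 and an N6-C5 bond order of 0.29. Among the bonds already present in the two partners, it has an N3-N6 bond order of 2.12 and a C9-C5 bond order of 2.53. On average the two forming bonds stand at 22% of their change in bond order. At the transition state, N6-C5 and N1-C9 are about equally far along. The blind forecast that the transition state would be central does not hold: this is an early transition state.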